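Start with the drawings of `C=[C:1](C)[CH:8](C)[CH2:5][CH:7]=O` and `C=[C:1](C)[CH:8](C)[CH:5](C)[CH:7]=O`. C1 carries a methyl group and a terminal methylene, and C8 beside it carries a methyl group. C7 is the formyl carbon. It hangs on C5, and C5 sits between C7 and C8. The hydrogen case runs as `C=[C:1](C)[CH:8](C)[CH2:5][CH:7]=O>>C[CH:8]=[CH2:5].C=[C:1](C)[CH:7]=O`. C1-C7 forms, while C8-C1 and C5-C7 break, and C8-C5 rises to a double bond. C1, C7, C5 and C8 are the reacting atoms, and at the transition state they form a ring of four atoms.

The one change is the group on C5, a reacting atom whose bond to C7 breaks: hydrogen in one member, methyl in the other. C5 is a methylene carbon in the hydrogen member and ends up in `C=CC`. It is a methine carbon in the methyl member and ends up in `C/C=C\C`.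

The forecaster pictured C5 as partly radical-like at the saddle point, with pi character developing there. It reasoned that an electron-releasing methyl group should stabilise such a centre. It also argued that a more substituted emerging double bond would help. The forecaster thought a secondary carbon should stabilise the partly broken C5-C7 bond better than a primary one. The forecaster expected the methyl member to have the lower barrier. The forecaster reasoned that a group directly on a reacting atom should show in the gap, and it guessed a figure for that gap.

Energies are given in electronic energy at ωB97M-V/def2-TZVP//B3LYP-D3(BJ)/def2-SVP in the gas phase, unless something else is named, and a barrier is counted from the minimum at the reactant end of the path. The blind forecast that the methyl member would have the lower barrier holds: the barrier in electronic energy above the minimum at the reactant end of the path at ωB97M-V/def2-TZVP//B3LYP-D3(BJ)/def2-SVP in the gas phase for the methyl member, 85.6 kcal/mol, is lower than that for the hydrogen member, 86.7 kcal/mol. The barrier in electronic energy above the minimum at the reactant end of the path at ωB97M-V/def2-TZVP//B3LYP-D3(BJ)/def2-SVP in the gas phase of the methyl member lies 1.1 kcal/mol below that of the hydrogen member. On the width of that gap, the blind forecast of 3.0 kcal/mol for the gap by which the methyl member would lie below the other, both barriers taken in electronic energy above the minimum at the reactant end of the path at ωB97M-V/def2-TZVP//B3LYP-D3(BJ)/def2-SVP in the gas phase, came out 1.9 kcal/mol too large, which counts as a hit.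

Now the transition state of each member, bond by bond. The bond orders are of Wiberg's kind, in the IAO basis, at B3LYP-D3(BJ)/def2-SVP. The methyl group stands on C5. The bond to ask about next is C5-C7. Set beside C1-C7, at the transition state of the hydrogen member, C1-C7 is further along than C5-C7, and C1-C7 is further along than C5-C7 at the transition state of the methyl member. Set beside C8-C1, at the transition state of the hydrogen member, C5-C7 is less advanced than C8-C1, and C8-C1 is further along than C5-C7 at the transition state of the methyl member.

Now the two members side by side: the two members are about the same in the mean share of their change in bond order that the three forming and breaking bonds have made, the share of its change in bond order that C1-C7 has made, the share of its change in bond order that C8-C1 has made, the share of its change in bond order that C5-C7 has made and the synchronicity, all at the transition state. On its place along the path, the transition state is central in both members. At the end of the step, the reaction energy in electronic energy between the minima at the two ends of the path at ωB97M-V/def2-TZVP//B3LYP-D3(BJ)/def2-SVP in the gas phase for the hydrogen member, 18.0 kcal/mol, is higher than that for the methyl member, 16.0 kcal/mol.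

Last check, at the geometry's own level. The hydrogen member has a barrier of 81.2 kcal/mol in electronic energy above the minimum at the reactant end of the path at B3LYP-D3(BJ)/def2-SVP in the gas phase for the hydrogen member. The methyl member has a barrier of 79.7 kcal/mol in electronic energy above the minimum at the reactant end of the path at B3LYP-D3(BJ)/def2-SVP in the gas phase for the methyl member.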